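`F/[CH:3]=[CH:5]/[CH:7]=[CH2:1].c1cc(C[CH:2]=[O:9])co1`

Notes on one saddle point, for later use. Fluorine sits on C3, one end of the four-carbon chain, and C1 at the other end is a plain methylene. C5 and C7 lie between them and carry hydrogen alone. The partner is an aldehyde: O9 is its oxygen, and its carbon C2 carries a methylene that links it to a furan ring. As drawn: `F/[CH:3]=[CH:5]/[CH:7]=[CH2:1].c1cc(C[CH:2]=[O:9])co1>>F[C@H:3]1[CH:5]=[CH:7][CH2:1][O:9][C@@H:2]1Cc1ccoc1`. The step drawn here, read from left to right, is a hetero-Diels-Alder reaction of a diene with a heterodienophile.

C3-C2 and C1-O9 are the two new bonds, and a six-membered ring closes in the product. C2-O9 drops to a single bond, C3-C5 drops to a single bond, C7-C1 drops to a single bond, and C5-C7 rises to a double bond. The fluorine stays on C3, and the furan ring stays untouched on its methylene at C2.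

In the calculation the saddle point and the minima on both sides were optimised at B3LYP-D3(BJ)/def2-SVP in the gas phase. At the saddle point the reacting atoms form a ring of six atoms, exo. Every other level here is a single point on those geometries. How high is the barrier at each level? What does going from the geometry's own level to each of the others do to it? And what becomes of the reaction energy? Here the level is B3LYP-D3(BJ)/def2-SVP in the gas phase, energies are told in electronic energy and a barrier is measured from the separated molecules, save where something else is named.

The dispersion term goes first, on its own: at B3LYP-D3(BJ)/def2-SVP, in electronic energy, the D3(BJ) dispersion term lowers the barrier, counted from the separated molecules, by 8.9 kcal/mol. Then the pair M06-2X/6-31G(d) and M06-2X/def2-TZVP, one at a time. For the first of them, from B3LYP-D3(BJ)/def2-SVP to M06-2X/6-31G(d)//B3LYP-D3(BJ)/def2-SVP the barrier, counted from the separated molecules, rises by 1.4 kcal/mol; both barriers are in electronic energy in the gas phase. For the second, from B3LYP-D3(BJ)/def2-SVP to M06-2X/def2-TZVP//B3LYP-D3(BJ)/def2-SVP the barrier, counted from the separated molecules, rises by 5.7 kcal/mol; both barriers are in electronic energy in the gas phase. The same question goes to the pair ωB97X-D/6-311+G(d,p) and ωB97X-D/def2-SVP. For the first of these, from B3LYP-D3(BJ)/def2-SVP to ωB97X-D/6-311+G(d,p)//B3LYP-D3(BJ)/def2-SVP the barrier, counted from the separated molecules, rises by 5.4 kcal/mol; both barriers are in electronic energy in the gas phase. For the second, from B3LYP-D3(BJ)/def2-SVP to ωB97X-D/def2-SVP//B3LYP-D3(BJ)/def2-SVP the barrier, counted from the separated molecules, rises by 3.5 kcal/mol; both barriers are in electronic energy in the gas phase.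

As for the barriers themselves, keeping the structures of the saddle point and of the minima on both sides as B3LYP-D3(BJ)/def2-SVP gave them, the barrier in electronic energy above the separated molecules in the gas phase is 19.7 kcal/mol at B3LYP-D3(BJ)/def2-SVP, 28.6 kcal/mol at B3LYP/def2-SVP, 21.1 kcal/mol at M06-2X/6-31G(d), 25.4 kcal/mol at M06-2X/def2-TZVP, 25.1 kcal/mol at ωB97X-D/6-311+G(d,p) and 23.2 kcal/mol at ωB97X-D/def2-SVP.

Now the reaction energies, in the same order. The step as drawn has a -27.3 kcal/mol reaction energy in electronic energy between the separate, relaxed molecules of the two sides at B3LYP-D3(BJ)/def2-SVP in the gas phase. Beside it stands a -21.1 kcal/mol reaction energy in electronic energy between the separate, relaxed molecules of the two sides at B3LYP/def2-SVP//B3LYP-D3(BJ)/def2-SVP in the gas phase. The first pair of levels named above returns a -34.2 kcal/mol reaction energy in electronic energy between the separate, relaxed molecules of the two sides at M06-2X/6-31G(d)//B3LYP-D3(BJ)/def2-SVP in the gas phase and a -29.2 kcal/mol reaction energy in electronic energy between the separate, relaxed molecules of the two sides at M06-2X/def2-TZVP//B3LYP-D3(BJ)/def2-SVP in the gas phase. The second pair returns a -28.5 kcal/mol reaction energy in electronic energy between the separate, relaxed molecules of the two sides at ωB97X-D/6-311+G(d,p)//B3LYP-D3(BJ)/def2-SVP in the gas phase and a -32.5 kcal/mol reaction energy in electronic energy between the separate, relaxed molecules of the two sides at ωB97X-D/def2-SVP//B3LYP-D3(BJ)/def2-SVP in the gas phase.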